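`C/[N+:5]([CH2-:3])=[CH:6]\C#N.COC[N:2]=[CH2:9]`

We have two bonds to make on this board, C6-C9 and C3-N2, and the whole change is drawn like this: `C/[N+:5]([CH2-:3])=[CH:6]\C#N.COC[N:2]=[CH2:9]>>COC[N:2]1[CH2:3][N:5](C)[C@H:6](C#N)[CH2:9]1`. C9-N2 drops to a single bond, and so does N5-C6. No bond breaks outright in the drawing. Let us read the two partners atom by atom. On the left stands the azomethine ylide `C/[N+:5]([CH2-:3])=[CH:6]\C#N`. N5 carries the formal positive charge and a methyl group, C3 carries the formal negative charge, and C6 carries the cyano group. Its partner is the imine `COC[N:2]=[CH2:9]`, with the methoxymethyl group on N2 and a methylene end at C9. The new bond from C3 goes to the imine's nitrogen, N2, and the new bond from C6 goes to the imine's carbon, C9. C3 and C6 both stand on N5, so the two new bonds close a ring. The drawn product is `COC[N:2]1[CH2:3][N:5](C)[C@H:6](C#N)[CH2:9]1`, and it holds a ring of five atoms. Walking round that ring we meet N2, C3, N5, C6 and C9, and then N2 again. C6 keeps the cyano group, N5 the methyl group and N2 the methoxymethyl group.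

The step drawn here, read from left to right, is a 1,3-dipolar cycloaddition of an azomethine ylide to an imine.

The transition state we follow is endo: the methoxymethyl group on N2 points to the side of N5, the middle atom of the dipole.

Now we need a common language for the numbers on this board: the level is B3LYP-D3(BJ)/def2-SVP in the gas phase, the energies are given in electronic energy and a barrier is counted from the complex of the two partners, unless something else is named. Bond orders are Wiberg bond orders in the IAO basis.

We read C6-C9 and C3-N2 along the path, and at 24% of the stretch of the path in which the bonds change, the electronic energy at B3LYP-D3(BJ)/def2-SVP in the gas phase is 3.3 kcal/mol above the complex of the two partners, with C6-C9 at 2.49 Å (bond order 0.19), C3-N2 at 2.37 Å (0.18).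

How high is the saddle point? The calculation finds a barrier of 4.4 kcal/mol at B3LYP-D3(BJ)/def2-SVP in the gas phase, in electronic energy, above the complex of the two partners. Right beside it stands a barrier of 5.0 kcal/mol at ωB97M-V/def2-TZVP//B3LYP-D3(BJ)/def2-SVP in the gas phase, in electronic energy, above the complex of the two partners.

Where on the path does the transition state lie? 39% of the stretch of the path in which the bonds change lies before the transition state. How far have the two forming bonds come at that point? The two forming bonds have made 30% of their change in bond order at the transition state, on average: by that measure (under 40% early, over 60% late) it is early; where it lies on the way, in per cent of the stretch, is another measure. Along the path the bonds change in one stage.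

We return to C6-C9 and C3-N2 once more, and at 98% of the stretch of the path in which the bonds change, the electronic energy at B3LYP-D3(BJ)/def2-SVP in the gas phase is 27.5 kcal/mol below the complex of the two partners, with C6-C9 at 1.74 Å (bond order 0.85), C3-N2 at 1.49 Å (0.96). The path goes on beyond the point at 98% of that stretch: the energy there is still 9.3 kcal/mol above the minimum at the product end of the path. The calculation gives a reaction energy of -36.8 kcal/mol at B3LYP-D3(BJ)/def2-SVP in the gas phase, in electronic energy, between the minima at the two ends of the path. For steps of this kind the more reliable ωB97M-V/def2-TZVP puts the reaction energy about 8 kcal/mol lower than B3LYP-D3(BJ)/def2-SVP does, which would make it about -45 kcal/mol for this step.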